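Which bonds have to change in `C[C@@:2]1([CH:6]=O)[CH:9]=[CH:8][CH:7]=[C:3]1[N+](=O)[O-]>>C[C:2]1=[C:3]([N+](=O)[O-])[CH:7]=[CH:8][C@H:9]1[CH:6]=O`, and how far along its path does the saddle point of this step lie?

The bond to make is C6-C9 and the bond to break is C6-C2, and both belong to one atom, C6, the carbon of the aldehyde group.

As drawn, from left to right, this step is a [1,5]-sigmatropic shift of an acyl group around a cyclopentadiene ring.

Let us walk round the reactant, atom by atom. Its ring has five carbons, and one of them carries no hydrogen and has two substituents outside the ring. That carbon is C2: it bears a methyl group and the aldehyde group, and its ring neighbours are C9 and C3. All four atoms bonded to C2 are carbons, and C2 is a stereocentre as drawn. From C9 the ring runs on through C8 and C7 to C3. The reactant has its two ring double bonds between C9 and C8 and between C7 and C3, and a single bond joins C8 to C7. C9, C8 and C7 each carry one hydrogen. C3 carries the nitro group, drawn with a positive nitrogen and a negative oxygen.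

Now look at the two ends of the shift. The atom that C6 leaves, C2, has the methyl group on it and the nitro-bearing C3 beside it. The atom that C6 reaches, C9, is the other ring neighbour of C2, and it carries a hydrogen and the double bond to C8. So C6 passes between two ring atoms that are directly bonded to each other.

In the product, C9 is the one saturated ring carbon: it bears its hydrogen and the aldehyde group, and it is now the stereocentre as drawn. C2 keeps its methyl group and C3 keeps its nitro group. C2-C3 rises to a double bond, which joins the methyl-bearing carbon to the nitro-bearing one. C8-C7 rises to a double bond as well. C9-C8 drops to a single bond, and C7-C3 drops to a single bond. The ring still has its five carbons, and the carbon-oxygen double bond of the aldehyde group stands in both structures.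

Counted from the minimum at the reactant end of the path, the energies are electronic, at B3LYP-D3(BJ)/def2-SVP in the gas phase; how far a bond has come is measured by the share made of its change in Wiberg bond order from end to end of the path.

The barrier comes to 14.4 kcal/mol, the reaction energy to -0.3 kcal/mol.

The saddle point has C6-C9 at 1.91 Å (bond order 0.42) and C6-C2 at 1.91 Å (bond order 0.40).

There the two forming and breaking bonds have come 50% of their way on the mean; in its class, 97 steps computed alike, the median is 50% and eight of ten lie between 48% and 52%: this step lies inside that span.

Up to a reaction energy of -1.7 kcal/mol, their median, these steps make up the half with the lower reaction energies, with saddle points at a median of 49%; the other half at 50%: within a point of each other: in this class the two halves do not part; this step is of the half with the higher reaction energies.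

Its class beside two others computed alike, in the order of their median reaction energies; each gives that median and the median of how far the bonds have come at the saddle points: a 1,3-dipolar cycloaddition of an azomethine ylide to an alkene, 258 steps: -43.0 kcal/mol, 27%; a Claisen-type [3,3]-sigmatropic rearrangement of an allyl vinyl or allyl aryl ether, sulfide or amine, 2,118 steps: -16.3 kcal/mol, 44%; this step's class, 97 steps: -1.7 kcal/mol, 50%.

A next step of this step's class has 2 points to allow for around the class's median: eight of ten or more of its steps keep within that.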